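Read the reaction as drawn, and look at which groups sit on the reacting atoms: `Clc1ccc([C:9]([O:2][CH2:5][C:8]#[CH:1])=[CH2:4])cc1>>Clc1ccc([C:9](=[O:2])[CH2:4][CH:1]=[C:8]=[CH2:5])cc1`. On the left, C9 carries a benzene ring with a chlorine para to it, the oxygen O2, and the methylene carbon C4 through a double bond. As drawn, from left to right, this step is a propargyl Claisen-type [3,3]-sigmatropic rearrangement to an allene.

What links the two halves of the reactant? O2 is an ether oxygen: one side goes to C9, the other to C5, a methylene group. C5 is bonded to C8, and C8 is joined by a triple bond to C1, the end of the chain, which bears one hydrogen. Walk along the chain from one end and you meet six atoms in a row: C4, C9, O2, C5, C8, C1. The chlorine and the benzene ring stand outside this row, and none of their bonds changes.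

Which bond forms? C4-C1, between the two ends of the row. Which bond breaks? O2-C5, the link between the oxygen and the propargyl part. And the four remaining bonds of the row? C9-O2 rises to a double bond. C4-C9 drops to a single bond. C5-C8 rises to a double bond. C8-C1 goes from a triple bond to a double bond. At the saddle point, the reacting atoms form a ring of six atoms.

What is new in the product? C9 is now a ketone carbon, bearing the benzene ring, the doubly bonded O2 and the methylene group C4. C4 now bears C1, and C1 opens an allene: C8 stands at its centre and C5 is its methylene end. Do any hydrogens move? None do: you still count two on C4, two on C5, one on C1 and none on C8.

Both barriers count from the reactant at its lowest located minimum, at B3LYP-D3(BJ)/def2-SVP, with geometries and harmonic frequencies of that level, as an ideal gas at 298.15 K and 1 atm; in this class one molecule passes through the saddle point. The Gibbs free energy of activation is the electronic barrier plus the changes in zero-point energy and thermal enthalpy, plus the entropy term, which is minus the temperature times the change in entropy. This reaction's barrier: 24.2 kcal/mol in electronic energy, 23.6 kcal/mol in free energy; the correction is -0.6 kcal/mol. 177 reactions counted for the class: a median correction of -0.6 kcal/mol, four in five between -1.4 kcal/mol and +0.5 kcal/mol; here it lies inside that range. Taking 0.6 kcal/mol off the electronic barrier of each of these reactions gave the one in free energy to within 1.1 kcal/mol in at least four cases in five: the margin to keep. For this reaction the median correction gives 23.6 kcal/mol, the computed barrier 23.6 kcal/mol: a gap of 0.0 kcal/mol, inside the margin.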